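Read from the drawing `C=C/[CH:7]=[CH:5]\[CH:9]=[CH:2]/[CH2:4]c1ccc(Cl)cc1>>C=C[CH2:7]/[CH:5]=[CH:9]\[CH:2]=[CH:4]\c1ccc(Cl)cc1`, the reacting atom C4 is a benzylic methylene carbon: it bears H4, one further hydrogen and a phenyl ring with chlorine in the para position, and its remaining neighbour is C2. The other reacting atom, C7, is a chain carbon with one hydrogen of its own and a terminal vinyl group. As drawn, from left to right, this step is a [1,5]-sigmatropic hydrogen shift. The reactant is an open-chain conjugated triene with the benzylic carbon attached at one end. Counting from C4, the chain runs through C2, C9, C5 and C7 and on into the vinyl group; double bonds stand at C2-C9 and C5-C7, and the third is the terminal one of the vinyl group. Both internal double bonds are drawn cis. C2, C9 and C5 carry one hydrogen each and no substituent. H4 is the atom that changes its partner: the C4-H4 bond breaks and the C7-H4 bond forms in the same step. Between these two ends the double bonds shift along the chain. C2-C4 rises to a double bond and C5-C9 rises to a double bond, while C2-C9 drops to a single bond and C5-C7 drops to a single bond. The aryl ring and the vinyl group appear in none of these changes. The product holds a new diene from C5 to C4, conjugated with the aryl ring, its C5-C9 double bond drawn cis and its C2-C4 double bond drawn trans. C4 now bears one hydrogen and the ring, and C7 is a methylene carbon bearing the former H4 and linking the diene to an isolated vinyl group. Both barriers are electronic energies in the gas phase, counted from the reactant at its lowest located minimum, on geometries from B3LYP-D3(BJ)/def2-SVP. -2.9 kcal/mol: by so much this step's barrier moves from B3LYP/def2-SVP, 38.8 kcal/mol, to B3LYP-D3(BJ)/def2-SVP, 35.9 kcal/mol. The 502 steps of its class computed alike show -1.2 kcal/mol in the median for that change, eight of ten between -2.9 kcal/mol and +0.6 kcal/mol: this step lies at the lower edge of that span. What to allow for on a next step of this class computed alike: 1.8 kcal/mol around the barrier at B3LYP/def2-SVP with the class's median added, as in eight of ten or more of these steps. Tried on this step: 37.6 kcal/mol expected, 35.9 kcal/mol found at B3LYP-D3(BJ)/def2-SVP: off by 1.7 kcal/mol, inside the allowance.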